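`O=[C:2]1[CH2:1][C@@H:4](Br)[CH2:9]1`

Both reactions take apart the same skeleton. Each starts from a four-membered ring ketone and ends with the ring opened into two molecules, the ketene `[CH2:1]=[C:2]=O` and an alkene. The reacting atoms carry the same labels throughout: C2 is the carbonyl carbon, C1 and C9 are the ring methylene carbons on either side of it, and C4 is the ring carbon across from C2. C1-C4 breaks, and C9-C2 breaks. C1-C2 rises to a double bond in the ketene, and C4-C9 rises to a double bond in the alkene. For the bromo member the step is written `O=[C:2]1[CH2:1][C@@H:4](Br)[CH2:9]1>>O=[C:2]=[CH2:1].Br[CH:4]=[CH2:9]`, and for the trifluoromethoxy member `O=[C:2]1[CH2:1][C@H:4](OC(F)(F)F)[CH2:9]1>>O=[C:2]=[CH2:1].FC(F)(F)O[CH:4]=[CH2:9]`.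

What is changed is the group on C4. The bromo member, `O=[C:2]1[CH2:1][CH:4](Br)[CH2:9]1`, carries a bromine atom there. The trifluoromethoxy member, `O=[C:2]1[CH2:1][CH:4](OC(F)(F)F)[CH2:9]1`, carries the trifluoromethoxy group, attached through its oxygen. The change therefore sits directly on a reacting atom, one of the two ends of the breaking bond C1-C4. The other breaking bond, C9-C2, does not touch C4, but its atom C9 is a neighbour of C4.

Does a change on C4 move the barrier at all, and in which direction? Does it alter the order in which the two ring bonds give way? Does it reach the energy of the products?

What follows is electronic energy at ωB97M-V/def2-TZVP on geometries from B3LYP-D3(BJ)/def2-SVP in the gas phase wherever nothing else is named, with each barrier counted from the reactant at its lowest located minimum. On that footing, going from the bromo member to the trifluoromethoxy member lowers the barrier in electronic energy above the reactant at its lowest located minimum at ωB97M-V/def2-TZVP//B3LYP-D3(BJ)/def2-SVP in the gas phase by 4.0 kcal/mol, from 60.7 kcal/mol to 56.7 kcal/mol.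

The saddle point of each member can now be read bond by bond. By bond order is meant the Wiberg bond order in the IAO basis, at B3LYP-D3(BJ)/def2-SVP. The group stands on C4, and the bond to ask about is C1-C4, with C9-C2 set beside it. How do the two stand in the bromo member? C1-C4 is further along than C9-C2 at the transition state of the bromo member. And with the trifluoromethoxy group on the same carbon? C1-C4 is further along than C9-C2 at the transition state of the trifluoromethoxy member.

Where on the path do the two saddle points lie? The transition state is central in both members. How do the two members compare in the progress of their bonds? Here the two members are about the same in the mean share of their change in bond order that the two breaking bonds have made, the share of its change in bond order that C1-C4 has made, the share of its change in bond order that C9-C2 has made and the synchronicity, all at the transition state.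

Where does the step end? Both members arrive at the ketene and an alkene that still carries the varied group on C4, and the reaction energy in electronic energy between the separate, relaxed molecules of the two sides at ωB97M-V/def2-TZVP//B3LYP-D3(BJ)/def2-SVP in the gas phase for the bromo member, 27.3 kcal/mol, and that for the trifluoromethoxy member, 27.2 kcal/mol, are about the same.

The pair has a second set of barriers as well: the barrier in electronic energy above the reactant at its lowest located minimum at B3LYP-D3(BJ)/def2-SVP in the gas phase for the trifluoromethoxy member, 50.6 kcal/mol, is lower than that for the bromo member, 53.8 kcal/mol.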